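`C[C:9](=[O:5])/[CH:2]=[CH:8]\[O:4][C:6](=O)c1ccc(Br)cc1>>C/[C:9]([O:5][C:6](=O)c1ccc(Br)cc1)=[CH:2]/[CH:8]=[O:4]`

`C[C:9](=[O:5])/[CH:2]=[CH:8]\[O:4][CH:6]=O>>C/[C:9]([O:5][CH:6]=O)=[CH:2]/[CH:8]=[O:4]`

As drawn, from left to right, either reaction is a 1,5-shift of an acyl group between the two oxygens of an enol ester of a 1,3-dicarbonyl compound.

Common to the 4-bromophenyl member and the hydrogen member is the four-carbon chain that carries the acyl group. A methyl group sits on C9, C9 is double-bonded to O5 and single-bonded to C2, C2 is double-bonded to C8, and C8 bears O4. O4 links this chain to the acyl carbon C6, which has a doubly bonded oxygen of its own. In both reactions the bond O5-C6 forms and the bond O4-C6 breaks. Along the chain, O5-C9 drops to a single bond, C9-C2 rises to a double bond, C2-C8 drops to a single bond, and C8-O4 rises to a double bond.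

The one group that differs is attached directly to C6, the atom that exchanges one oxygen partner for the other. In the 4-bromophenyl member this group is a benzene ring with bromine para to the ring carbon bonded to C6; in the hydrogen member it is a hydrogen atom. The reactant of the 4-bromophenyl member is a benzoate ester, and that of the hydrogen member a formate ester. Each product keeps its ester type, now with O5 as the ester oxygen on C9, which retains the methyl group. In each product C8 is an aldehyde carbon, with O4 as its carbonyl oxygen.

Which barrier is the lower is said only for gaps over 1.0 kcal/mol; the zero of both barriers is the reactant at its lowest located minimum; the barriers are told in electronic energy, all of them at B3LYP-D3(BJ)/def2-SVP; one set of geometries, from the gas phase, serves both media.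

The 4-bromophenyl member's barrier stands at 19.4 kcal/mol and the hydrogen member's at 14.5 kcal/mol in the gas phase, a gap of 4.9 kcal/mol with the hydrogen member as the lower.

The barriers in a conductor-like polarizable continuum model of toluene are 19.2 kcal/mol for the 4-bromophenyl member and 14.7 kcal/mol for the hydrogen member: the hydrogen member has the lower one, by 4.5 kcal/mol.

Going from the gas phase to the conductor-like model of toluene, the barrier of the 4-bromophenyl member moves by -0.2 kcal/mol, that of the hydrogen member by +0.2 kcal/mol; the gap between the two, counted as the hydrogen member's barrier less the 4-bromophenyl member's, changes from -4.9 kcal/mol to -4.5 kcal/mol, by 0.4 kcal/mol.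

Taking the counted pairs of the class together, 311 pairs of 235 reactions, the same change of medium moves a barrier by 0.3 kcal/mol in the median and a pair's gap by 0.2 kcal/mol, sizes without sign; eight of ten gaps move by 0.5 kcal/mol or less; of the 175 pairs whose gap is called in the gas phase, the order is kept in the conductor-like model of toluene by 158, turned round by none and too close to call for 17; this pair is one of those counted.

Turning to a further pair of the class, the gap in the conductor-like model of toluene is usually found within 0.5 kcal/mol of the gap in the gas phase; against a gap's 0.2 kcal/mol, a barrier's own median move is 0.3 kcal/mol: more, but not twice as much; what is counted is how the change of medium carries through a pair, not the error of the continuum model.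

With 0.4 kcal/mol, the move of this pair's gap lies within the 0.5 kcal/mol that eight of ten keep; and the order stands: the lower barrier is the hydrogen member's in the gas phase and in the conductor-like model of toluene.

How often such an estimate holds was counted on some computed cases of the class; for further cases it may hold less often.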